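The bonds in question, named by the atom labels of `C[n:9]1[n:5][n:7][c:3](-c2ccc(-c3cccc(F)c3)cc2)[n:8]1>>C[N-:9][N+:8]#[C:3]c1ccc(-c2cccc(F)c2)cc1.[N:5]#[N:7]`, are C3-N7 and N9-N5, which break, and C3-N8 and N5-N7, which rise to triple bonds. The step drawn here, read from left to right, is a loss of dinitrogen from a 2,5-disubstituted tetrazole to a nitrile imine.

The reactant is a five-membered ring of four nitrogen atoms and one carbon atom. Going round it, N9 is bonded to N5, N5 to N7, N7 to C3, C3 to N8, and N8 back to N9. The ring has two substituents. N9 bears a methyl group. C3 bears an aryl group: a benzene ring joined through one carbon to C3 and, at the para position, to a second benzene ring, which carries a fluorine atom meta to the link between the two rings. N5, N7 and N8 carry no substituent. The methyl group and the aryl group appear on the right of the arrow with their links to N9 and C3 as drawn on the left.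

C3-N7 and N9-N5 are the two ring bonds that hold N5 and N7 to the rest of the molecule, so breaking them opens the ring and releases these two atoms as one molecule. On the right stand two species. One is dinitrogen, `[N:5]#[N:7]`, with a triple bond between N5 and N7. The other is the nitrile imine `C[N-:9][N+:8]#[C:3]c1ccc(-c2cccc(F)c2)cc1`, in which C3 bears the aryl group and a triple bond to N8, N8 stays bonded to N9 and carries a formal positive charge, and N9, with its methyl group, carries a formal negative charge.

Geometries from B3LYP-D3(BJ)/def2-SVP; on them electronic energies in the gas phase, barriers from the reactant at its lowest located minimum. The barrier of this step: 44.2 kcal/mol at B3LYP/def2-SVP; 44.0 kcal/mol at B3LYP-D3(BJ)/def2-SVP; the move, -0.2 kcal/mol. That move has a median of -0.1 kcal/mol in its class (171 steps computed alike) and runs from -0.6 kcal/mol to +0.2 kcal/mol in eight of ten: this step lies inside that span. The class's median move, -0.1 kcal/mol, is small: what counts on a next step of this class computed alike is the allowance: the barrier at B3LYP/def2-SVP with the median added came within 0.5 kcal/mol of the barrier at B3LYP-D3(BJ)/def2-SVP in eight of ten or more of these steps. For this step too the sum came within the allowance: 44.1 kcal/mol, 0.1 kcal/mol from its barrier at B3LYP-D3(BJ)/def2-SVP; taken as it is, the barrier at B3LYP/def2-SVP misses that at B3LYP-D3(BJ)/def2-SVP by 0.2 kcal/mol; this step is itself among the 171 steps counted.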